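`CC(=O)[N-:4][N+:9](C)=[CH2:8].CN(C)[CH:2]=[CH2:7]`

Two bonds have to be made: C8-C2 forms and N4-C7 forms. I start there and read everything else off the drawings.

One partner is `CC(=O)[N-:4][N+:9](C)=[CH2:8]`. N4 carries the formal negative charge and the acetyl group. N9 carries the formal positive charge and a methyl group. C8 is a methylene end, drawn with a double bond to N9. I note the chain of three atoms: N4, N9, C8.

The other partner is `CN(C)[CH:2]=[CH2:7]`. C2 holds the dimethylamino group. C7 is the methylene end of the alkene.

The product is `CC(=O)[N:4]1[N:9](C)[CH2:8][C@H:2](N(C)C)[CH2:7]1`. I walk round its ring: N4, N9, C8, C2, C7 and back to N4. Five ring atoms. C8-N9 drops to a single bond. C2-C7 drops to a single bond. The formal charges on N4 and N9 are gone in the drawing. C2 has become a stereocentre, still with its dimethylamino group. The shape of the transition state in the calculation is endo.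

Now my questions. How high is the barrier? Where on the path does the transition state lie? How long are the two new contacts at the points I visit, and what bond orders go with them? Does the path have one stage or several?

I need conventions before any number. For the energies, the level is B3LYP-D3(BJ)/def2-SVP in the gas phase and the energies are given in electronic energy, unless something else is named; a barrier is counted from the complex of the two partners. For the bonds, the bond orders are of Wiberg's kind, in the IAO basis.

I begin at the reactant end. What I want to see there is the distance from the methylene carbon C8 to C2, the distance from the charged nitrogen N4 to C7, and the energy. In the calculation, 4% into the stretch of the path in which the bonds change, the electronic energy at B3LYP-D3(BJ)/def2-SVP in the gas phase stands at 11.8 kcal/mol above the complex of the two partners; C8-C2 is 2.73 Å long (bond order 0.06), N4-C7 is 2.62 Å long (0.06).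

I keep my eyes on the same two contacts and walk on to the region of the summit. The computed path says that 51% into that stretch the energy stands at 20.9 kcal/mol; C8-C2 is 2.12 Å long (bond order 0.45), N4-C7 is 2.17 Å long (0.37).

Where exactly is the summit? On this scale, the transition state lies at 47% of the stretch of the path in which the bonds change. And by another yardstick, judged by how far the bond changes have come, the transition state is early.

Next, each new bond taken alone. Where does each one reach its midpoint? For the carbon-carbon contact, C8-C2 is half changed at 54% of the stretch of the path in which the bonds change. For the nitrogen-carbon contact, N4-C7 is half changed at 59% of that stretch.

Is there a resting place anywhere between the partners and the ring? As for the form of the profile, the path runs in one stage.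

That leaves the height. The path's own summit corresponds to a 21.0 kcal/mol barrier in electronic energy above the complex of the two partners at B3LYP-D3(BJ)/def2-SVP in the gas phase. On the same geometries, the second treatment yields a 24.3 kcal/mol barrier in electronic energy above the complex of the two partners at ωB97M-V/def2-TZVP//B3LYP-D3(BJ)/def2-SVP in the gas phase.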